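Student: How do I get from these two drawings to a barrier and a reaction energy for this oxygen swap?

Here is the problem as it is set. The step is `[H]/N=[CH:8]/[O:3]C[C:1](=C)[O:6]C>>C=[C:1]1C[O:3]1.[H]/N=[CH:8]\[O:6]C`. What are the barrier and the reaction energy of this step? The convention for the answer: unless something else is named, an energy here is an electronic energy at B3LYP-D3/TZVP in the gas phase, and a barrier is counted from the reactant as the data set optimised it on its own. The energies are the RGD1 data set's own, at B3LYP-D3/TZVP; the set assigned the saddle point to this reaction with a trained classifier and reports no path followed from it at a DFT level; bond orders and charges are ours, at B3LYP-D3(BJ)/def2-SVP on the data set's geometries.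

Read the drawings before anything else. The reactant `[H]/N=[CH:8]/[O:3]C[C:1](=C)[O:6]C` is one open chain. O3 sits between C8, the carbon that carries the double bond to nitrogen, and a methylene group, and that methylene group is attached to C1. C1 carries a terminal double bond to carbon and the methoxy oxygen O6. On the product side there are two molecules, `C=[C:1]1C[O:3]1` and `[H]/N=[CH:8]\[O:6]C`. In the ring product, C1, the methylene carbon and O3 make a ring of three atoms. In the other product, O6 with its methyl group is bonded to C8.

Four bonds change between the two drawings. C1-O3 forms and C8-O6 forms. C1-O6 breaks and C8-O3 breaks. The reacting atoms C1, O3, C8 and O6 make a ring of four atoms at the transition state.

What would one say without a computer? The forecaster reasoned that a four-centre exchange gives the electrons a cramped square to work in, and that the small ring being built would add to the cost. It thought that C8 could accept O6 and release O3 in the manner of addition and elimination at a carbonyl-like centre, so it expected the C8 side to be the more advanced one. It reasoned that the loss of the methoxy group from C1 should be the harder part, so it expected C1-O3 to be still long at the transition state and C8-O3 to be only moderately stretched. For the barrier it expected a value above what pericyclic reactions usually show.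

Now the geometry. The saddle point of the calculation shows C1-O3 at 1.53 Å and C8-O6 at 2.01 Å and C1-O6 at 2.09 Å and C8-O3 at 1.52 Å at the transition state. On the ring-closing contact: the forecast of 2.05 Å for C1-O3 was 0.52 Å too long. On the bond from the imidate carbon to O3: the forecast of 1.88 Å for C8-O3 was 0.36 Å too long.

How far has each bond come? A word on the quantities used here: the charges are IAO charges and the bond orders are of Wiberg's kind, in the IAO basis, at B3LYP-D3(BJ)/def2-SVP on the data set's geometries. At C1 the calculation gives a C1-O3 bond order of 0.73 at the transition state and a C1-O6 bond order of 0.25. At C8 it gives a C8-O3 bond order of 0.74 and a C8-O6 bond order of 0.28. For the two forming bonds, C1-O3 is further along than C8-O6 at the transition state. For the two breaking bonds, at the transition state, C8-O3 is less advanced than C1-O6. So the forecaster's guess that the C8 side would be the more advanced one did not hold. The charges at that point include a charge of -0.57 e on O6 at the transition state and a charge of -0.20 e on O3.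

How high is the saddle point? The calculation gives a 110.3 kcal/mol barrier in electronic energy at B3LYP-D3/TZVP in the gas phase (above the reactant as the data set optimised it on its own). On that height: the blind forecast of 50.0 kcal/mol for the barrier in electronic energy at B3LYP-D3/TZVP in the gas phase (above the reactant as the data set optimised it on its own) was 60.3 kcal/mol too low.

Where do the two products lie? The calculation gives a 37.4 kcal/mol reaction energy in electronic energy at B3LYP-D3/TZVP in the gas phase (between the molecules of the two sides, each as the data set optimised it on its own). For the way back it gives a 72.9 kcal/mol reverse barrier in electronic energy at B3LYP-D3/TZVP in the gas phase (above the separate products, each as the data set optimised it on its own).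

Answer: a barrier of 110.3 kcal/mol in electronic energy at B3LYP-D3/TZVP in the gas phase (above the reactant as the data set optimised it on its own); a reaction energy of 37.4 kcal/mol in electronic energy at B3LYP-D3/TZVP in the gas phase (between the molecules of the two sides, each as the data set optimised it on its own).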